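What happens when this alcohol meets this carbonyl compound, and how high is the climb?

Let us start with what is drawn: `C[CH2:3][OH:9].CC(C)(Cl)[CH:7]=[O:1]>>C[CH:3]=[O:9].CC(C)(Cl)[CH2:7][OH:1]`. On the left, C3 carries a methyl group, the hydrogen H3 and the oxygen O9, and O9 carries H9. In the other molecule, C7 is doubly bonded to O1 and carries one hydrogen of its own. Its carbon neighbour bears two methyl groups and a chlorine. On the right, C3 is doubly bonded to O9, C7 carries the former H3, and O1 carries the former H9. Two bonds form, H3-C7 and H9-O1, and two break, H3-C3 and O9-H9. Meanwhile C3-O9 rises to a double bond and C7-O1 drops to a single bond.

As drawn, from left to right, this step is an uncatalysed transfer of two hydrogens from an alcohol to a carbonyl group.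

Before any numbers, consider what a forecaster made of these structures. The forecaster expected both hydrogens to move through a single transition state with no intermediate. The forecaster argued that the barrier should be high because the moving hydride would be poorly aligned and the oxygen-hydrogen bond would have to weaken at the same time. The forecaster reasoned that a step roughly neutral in energy should have its transition state near the centre of the path. The forecaster expected H9-O1 to change before H3-C7 because H9 should shift first along the polar oxygen-hydrogen bond.

Now we can walk along the path. What follows is electronic energy at B3LYP-D3(BJ)/def2-SVP in the gas phase, with each barrier counted from the complex of the two partners, wherever nothing else is named. Bond orders are Wiberg bond orders in the IAO basis.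

Take the atoms H3 and H9: 5% into the stretch of the path in which the bonds change, the electronic energy at B3LYP-D3(BJ)/def2-SVP in the gas phase stands at 10.9 kcal/mol above the complex of the two partners; H3-C7 is 1.86 Å long (bond order 0.06), H9-O1 is 1.70 Å long (0.09), H3-C3 is 1.11 Å long (0.87), O9-H9 is 0.98 Å long (0.78).

Where does the transition state lie? The transition state is reached at 52% of the stretch of the path in which the bonds change. The blind forecast that the transition state would be central holds: early or late is judged here by the bond orders: on average the four forming and breaking bonds have come 49% of their way at the transition state (early under 40%, late over 60%), which makes it central; the place on the way, in per cent of the stretch, is a second measure.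

How high is the climb, then? The calculation arrives at a barrier of 30.9 kcal/mol in electronic energy above the complex of the two partners at ωB97M-V/def2-TZVP//B3LYP-D3(BJ)/def2-SVP in the gas phase, beside a barrier of 27.5 kcal/mol in electronic energy above the complex of the two partners at B3LYP-D3(BJ)/def2-SVP in the gas phase. The blind forecast of 36.0 kcal/mol for the barrier in electronic energy above the complex of the two partners at B3LYP-D3(BJ)/def2-SVP in the gas phase lies 8.5 kcal/mol over the calculated value.

In what order do H9-O1 and H3-C7 change? The blind forecast that H9-O1 would change before H3-C7 along the path stays open: the calculation does not settle it. H9-O1 has made half of its change by 53% of the stretch of the path in which the bonds change; H3-C7 has made half of its change by 51% of that stretch.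

As for the profile of the energy, the blind forecast that the path would run in one stage holds: the path runs in one stage.

Then look at H3 and H9 once more: 76% into the stretch of the path in which the bonds change, the electronic energy at B3LYP-D3(BJ)/def2-SVP in the gas phase stands at 14.9 kcal/mol above the complex of the two partners; H3-C7 is 1.11 Å long (bond order 0.82), H9-O1 is 0.99 Å long (0.71), H3-C3 is 1.66 Å long (0.12), O9-H9 is 1.48 Å long (0.16).

From the point at 76% of that stretch the energy has 18.3 kcal/mol yet to fall to the minimum at the product end of the path. The step has a reaction energy that comes to -3.4 kcal/mol in electronic energy between the minima at the two ends of the path at B3LYP-D3(BJ)/def2-SVP in the gas phase.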